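`O=[C:3]1[CH2:2][CH:1]=[CH:8][C@H:9](c2ccco2)[O:4]1>>O=[C:3]=[O:4].c1coc(/[CH:9]=[CH:8]\[CH:1]=[CH2:2])c1`

`O=[C:3]1[CH2:2][CH:1]=[CH:8][C@H:9](c2ccc(C(F)(F)F)cc2)[O:4]1>>O=[C:3]=[O:4].FC(F)(F)c1ccc(/[CH:9]=[CH:8]\[CH:1]=[CH2:2])cc1`

Each of the two reactions drawn here, read from left to right, is a retro-hetero-Diels-Alder loss of carbon dioxide from a 3,6-dihydro-2-pyranone to a diene.

What stays the same in both reactions is the ring. Each starting material is a six-membered cyclic ester with one carbon-carbon double bond in it. Going round from the carbonyl carbon: C3 carries the carbonyl oxygen and is joined to the methylene carbon C2; C2 is joined to C1; C1 is double-bonded to C8; C8 is joined to C9, the one ring carbon with a substituent; C9 is joined to the ring oxygen O4, and O4 closes back onto C3. Two bonds break, C2-C3 and C9-O4, and no new bond forms between atoms that were apart. The rest is a reshuffle along atoms already joined: C2-C1 rises to a double bond, C8-C9 rises to a double bond, O4-C3 rises to a double bond, and C1-C8 drops to a single bond. The one thing changed is the group on C9. In the 2-furyl member it is a furan ring, joined through the carbon next to its oxygen; in the 4-(trifluoromethyl)phenyl member it is a benzene ring with a trifluoromethyl group on the carbon opposite the point of attachment. Either way the group sits directly on C9, an atom that loses a bond, and the group's own link to C9 stays intact. Two products come out. C3, O4 and the carbonyl oxygen leave as carbon dioxide. The four carbons C2, C1, C8 and C9 remain as the diene, with the group on C9 at one end and a methylene end at C2.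

Gaps of 1.0 kcal/mol or less are left uncalled; for either member a barrier is the height above the reactant at its lowest located minimum; the barriers are given in electronic energy, in the gas phase; both levels use one set of geometries, optimised at B3LYP-D3(BJ)/def2-SVP.

At B3LYP-D3(BJ)/def2-SVP the barrier is 35.7 kcal/mol for the 2-furyl member and 38.0 kcal/mol for the 4-(trifluoromethyl)phenyl member; between the two lies a gap of 2.3 kcal/mol, the 2-furyl member being the lower.

At B3LYP-D3(BJ)/def2-TZVP one finds a barrier of 32.6 kcal/mol for the 2-furyl member and of 35.0 kcal/mol for the 4-(trifluoromethyl)phenyl member; the gap is 2.4 kcal/mol, and the lower barrier is the 2-furyl member's.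

The barriers move by -3.1 kcal/mol for the 2-furyl member and by -3.0 kcal/mol for the 4-(trifluoromethyl)phenyl member between B3LYP-D3(BJ)/def2-SVP and B3LYP-D3(BJ)/def2-TZVP: the gap (the 4-(trifluoromethyl)phenyl member's barrier less the 2-furyl member's) goes from +2.3 kcal/mol to +2.4 kcal/mol and so moves by 0.1 kcal/mol.

Across 387 counted pairs of 306 reactions in this class, barriers move by 3.0 kcal/mol in the median, gaps by 0.4 kcal/mol, each taken without its sign; in eight of ten pairs the gap moves by 0.8 kcal/mol at most; 267 of the pairs have a gap that is called at B3LYP-D3(BJ)/def2-SVP: at B3LYP-D3(BJ)/def2-TZVP the order is kept in 244 of these, turned round in none and too close to call in 23; this pair is one of those counted.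

For a further pair of this class, the gap at B3LYP-D3(BJ)/def2-TZVP is usually found within 0.8 kcal/mol of the gap at B3LYP-D3(BJ)/def2-SVP; a single barrier is another matter: its median move, 3.0 kcal/mol, is at least twice the gap's, 0.4 kcal/mol; these numbers are on the change of level alone, not on how true either level is.

This pair's own move of the gap, 0.1 kcal/mol, lies within the 0.8 kcal/mol that covers eight cases of ten; the pair's order holds: the 2-furyl member has the lower barrier at B3LYP-D3(BJ)/def2-SVP and at B3LYP-D3(BJ)/def2-TZVP.

How often such an estimate holds was counted on some computed cases of the class; for further cases it may hold less often.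

With the geometries unchanged, a better level, ωB97M-V/def2-TZVP, gives barriers of 45.0 kcal/mol for the 2-furyl member and 45.9 kcal/mol for the 4-(trifluoromethyl)phenyl member. By those values the two barriers are too close to rank.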